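`CC(=O)O[C@@H]1C(C)(C)[C@@H:9]2[CH:1]=[N:2][C@H:8]1[N:6]=[N:3]2`

The reacting atoms sit in a bicyclic skeleton with two bridgehead carbons, C8 and C9. Each bridgehead carries one nitrogen of a nitrogen-nitrogen double bond: C9 is bonded to N3, and C8 to N6. A second two-atom bridge, the carbon-nitrogen double bond C1-N2, is joined to C9 through C1 and to C8 through N2. The third bridge consists of two saturated carbons. The one bonded to C9 bears two methyl groups, and the one bonded to C8 bears an acetoxy group. The step as drawn is `CC(=O)O[C@@H]1C(C)(C)[C@@H:9]2[CH:1]=[N:2][C@H:8]1[N:6]=[N:3]2>>CC(=O)O[C@@H]1C(C)(C)[CH:9]=[CH:1][N:2]=[CH:8]1.[N:3]#[N:6]`. As drawn, from left to right, this step is a retro-Diels-Alder loss of dinitrogen from the bicyclic adduct of an azine and an alkene. C9-N3 and N6-C8 break. C9-C1 rises to a double bond, C8-N2 rises to a double bond, N2-C1 drops to a single bond, and N3-N6 becomes the triple bond of dinitrogen. A six-membered ring remains, still carrying the methyl groups and the acetoxy group.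

The saddle point and the minima on both sides were optimised at B3LYP-D3(BJ)/def2-SVP in the gas phase, and each other level here is a single point on those geometries. How high is the saddle point, what is the reaction energy, and how far do these numbers differ from level to level? Read every energy as electronic energy at B3LYP-D3(BJ)/def2-SVP in the gas phase unless the sentence names something else, and every barrier as measured from the reactant at its lowest located minimum. The optimised structures give a barrier of 8.5 kcal/mol above the reactant at its lowest located minimum, in electronic energy at B3LYP-D3(BJ)/def2-SVP in the gas phase. For the whole step they give a -31.1 kcal/mol reaction energy between the separate, relaxed molecules of the two sides, in electronic energy at B3LYP-D3(BJ)/def2-SVP in the gas phase.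

The first single point yields a barrier of 8.2 kcal/mol above the reactant at its lowest located minimum, in electronic energy at B3LYP/def2-SVP//B3LYP-D3(BJ)/def2-SVP in the gas phase. Its balance for the whole step is a -37.1 kcal/mol reaction energy between the separate, relaxed molecules of the two sides, in electronic energy at B3LYP/def2-SVP//B3LYP-D3(BJ)/def2-SVP in the gas phase. Set against the geometry's own level, from B3LYP-D3(BJ)/def2-SVP to B3LYP/def2-SVP//B3LYP-D3(BJ)/def2-SVP the barrier, counted from the reactant at its lowest located minimum, moves by 0.3 kcal/mol, which counts as about the same; both barriers are in electronic energy in the gas phase.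

The next pair of levels shares one functional and differs in basis set. The first of the pair yields a barrier of 10.9 kcal/mol above the reactant at its lowest located minimum, in electronic energy at M06-2X/6-311+G(d,p)//B3LYP-D3(BJ)/def2-SVP in the gas phase. Its balance for the whole step is a -34.4 kcal/mol reaction energy between the separate, relaxed molecules of the two sides, in electronic energy at M06-2X/6-311+G(d,p)//B3LYP-D3(BJ)/def2-SVP in the gas phase. For the shift, from B3LYP-D3(BJ)/def2-SVP to M06-2X/6-311+G(d,p)//B3LYP-D3(BJ)/def2-SVP the barrier, counted from the reactant at its lowest located minimum, rises by 2.4 kcal/mol; both barriers are in electronic energy in the gas phase. The second of the pair yields a barrier of 10.7 kcal/mol above the reactant at its lowest located minimum, in electronic energy at M06-2X/def2-TZVP//B3LYP-D3(BJ)/def2-SVP in the gas phase. The whole step then comes to a -36.1 kcal/mol reaction energy between the separate, relaxed molecules of the two sides, in electronic energy at M06-2X/def2-TZVP//B3LYP-D3(BJ)/def2-SVP in the gas phase. Here, from B3LYP-D3(BJ)/def2-SVP to M06-2X/def2-TZVP//B3LYP-D3(BJ)/def2-SVP the barrier, counted from the reactant at its lowest located minimum, rises by 2.2 kcal/mol; both barriers are in electronic energy in the gas phase.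

Two further levels remain. One of them yields a barrier of 11.6 kcal/mol above the reactant at its lowest located minimum, in electronic energy at PBE0-D3(BJ)/def2-TZVP//B3LYP-D3(BJ)/def2-SVP in the gas phase. Beside it stands a -27.1 kcal/mol reaction energy between the separate, relaxed molecules of the two sides, in electronic energy at PBE0-D3(BJ)/def2-TZVP//B3LYP-D3(BJ)/def2-SVP in the gas phase. As a shift, from B3LYP-D3(BJ)/def2-SVP to PBE0-D3(BJ)/def2-TZVP//B3LYP-D3(BJ)/def2-SVP the barrier, counted from the reactant at its lowest located minimum, rises by 3.1 kcal/mol; both barriers are in electronic energy in the gas phase. The last level yields a barrier of 12.1 kcal/mol above the reactant at its lowest located minimum, in electronic energy at ωB97M-V/def2-TZVP//B3LYP-D3(BJ)/def2-SVP in the gas phase. Its balance for the whole step is a -34.3 kcal/mol reaction energy between the separate, relaxed molecules of the two sides, in electronic energy at ωB97M-V/def2-TZVP//B3LYP-D3(BJ)/def2-SVP in the gas phase. Finally, from B3LYP-D3(BJ)/def2-SVP to ωB97M-V/def2-TZVP//B3LYP-D3(BJ)/def2-SVP the barrier, counted from the reactant at its lowest located minimum, rises by 3.6 kcal/mol; both barriers are in electronic energy in the gas phase.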